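`O=[C:8]1[C@H:2]2[CH:9]=[CH:5][C@@:1](C(F)(F)F)([O:10]1)[C:3](CO)=[CH:6]2>>O=[C:8]=[O:10].OC[c:3]1[c:1](C(F)(F)F)[cH:5][cH:9][cH:2][cH:6]1`

`C[C@:1]12[CH:5]=[CH:9][C@H:2]([C:8](=O)[O:10]1)[CH:6]=[C:3]2CO>>C[c:1]1[cH:5][cH:9][cH:2][cH:6][c:3]1CO.O=[C:8]=[O:10]`

The two reactions drawn here belong to one class: read from left to right, each is a retro-Diels-Alder loss of carbon dioxide from the bicyclic adduct of a 2-pyrone and an alkyne.

The single change between the two structures is the group on C1: the trifluoromethyl member carries a trifluoromethyl group there, the methyl member a methyl group. The rest of the two drawings is identical. Each starting molecule is bicyclic, with two bridgehead atoms, C1 and C2, joined by three bridges of two atoms each. Two of the bridges are alkenes, with C9-C5 and C6-C3 drawn as double bonds. The third is the lactone link: C8 is the carbonyl carbon, bonded to C2, and O10 is the ring oxygen, bonded to C1. The six carbons C1, C5, C9, C2, C6 and C3 make up one ring. C3 bears a hydroxymethyl group, and C2 bears a hydrogen. In both members two bonds break, C2-C8 and C1-O10, and no new bond forms between separate atoms. O10-C8 rises to a double bond, and C8 and O10 leave with the carbonyl oxygen as carbon dioxide. The varied group sits directly on a reacting atom, as C1 is one end of the breaking C1-O10 bond. The six-carbon ring remains as a benzene ring. The second product is a benzyl alcohol, with the hydroxymethyl group on C3 and the trifluoromethyl or methyl group on the neighbouring C1.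

Which barrier is the lower is said only for gaps over 1.0 kcal/mol; the level and the medium stay the same throughout: B3LYP-D3(BJ)/def2-SVP, in the gas phase; one set of geometries, from B3LYP-D3(BJ)/def2-SVP, serves both kinds of energy, and the harmonic frequencies come from there too; for either member a barrier is the height above the reactant at its lowest located minimum; a free energy here means 298.15 K and an ideal gas at 1 atm for every molecule.

In electronic energy, the trifluoromethyl member has a barrier of 15.8 kcal/mol and the methyl member one of 11.9 kcal/mol, a gap of 3.9 kcal/mol with the methyl member as the lower.

In free energy one finds a barrier of 14.0 kcal/mol for the trifluoromethyl member and of 10.0 kcal/mol for the methyl member; the methyl member's is the lower by 4.0 kcal/mol.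

The trifluoromethyl member's barrier moves by -1.8 kcal/mol from electronic energy to free energy, the methyl member's by -1.9 kcal/mol; the gap between the two, counted as the methyl member's barrier less the trifluoromethyl member's, changes from -3.9 kcal/mol to -4.0 kcal/mol, by 0.1 kcal/mol.

For the 329 pairs counted in this class, which 247 reactions make up, a gap moves by 0.2 kcal/mol in the median where a barrier moves by 1.9 kcal/mol (sizes alone), and by 0.4 kcal/mol or less in eight pairs of ten; 129 of the pairs have a gap that is called in electronic energy: in free energy the order is kept in 103 of these, turned round in none and too close to call in 26; the class's count takes in this pair too.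

Where a further pair of the class comes in, carry the gap over from electronic energy to free energy unchanged and allow 0.4 kcal/mol, which covers eight cases of ten; the barriers themselves move at least twice as far: 1.9 kcal/mol in the median against 0.2 kcal/mol; none of these numbers says how accurate the harmonic treatment is.

Here the gap moves by 0.1 kcal/mol, which is within the allowance of 0.4 kcal/mol; the pair's order holds: the methyl member has the lower barrier in electronic energy and in free energy.

How often such an estimate holds was counted on some computed cases of the class; for further cases it may hold less often.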